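`C[C:9]1=[C:2](c2ccc(Cl)cc2)[C@H:7]2CC[C@@H:3]1[C:8]2=[O:6]`

A methyl group sits on C9 and a para-chlorophenyl ring on C2, the two ends of the double bond in the bicyclic ketone `C[C:9]1=[C:2](c2ccc(Cl)cc2)[C@H:7]2CC[C@@H:3]1[C:8]2=[O:6]`. The carbonyl carbon C8 spans the two bridgehead carbons C7 and C3. C7 is bonded to C2, C3 is bonded to C9, and a saturated two-carbon chain links the bridgeheads as well. The whole step as drawn is `C[C:9]1=[C:2](c2ccc(Cl)cc2)[C@H:7]2CC[C@@H:3]1[C:8]2=[O:6]>>C[C:9]1=[CH:3]CC[CH:7]=[C:2]1c1ccc(Cl)cc1.[C-:8]#[O+:6]`. Two bonds break, C7-C8 and C3-C8, and C8 leaves with O6. C7-C2 and C9-C3 rise to double bonds, C8-O6 rises to a triple bond, and C2-C9 drops to a single bond.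

The step drawn here, read from left to right, is a cheletropic loss of carbon monoxide from a cyclic ketone to a diene.

From the structures alone, the forecaster pictured the one-carbon bridge as forced into a very narrow angle. It reasoned that stretching the two bonds of that bridge would bring relief at once. The double bond should interact with the breaking bonds, and the forming diene should lend delocalization to the transition structure. The aryl group on C2 and the methyl group on C9 should shave a little more off the barrier. The forecaster reasoned that no bond would be fully broken before the diene began to form, and it concluded that the barrier would stay low. The forecaster judged carbon monoxide an exceptionally stable small molecule, and it expected the reaction to run clearly downhill.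

Now for the calculation: what follows is electronic energy at ωB97M-V/def2-TZVP on geometries from B3LYP-D3(BJ)/def2-SVP in the gas phase wherever nothing else is named, with each barrier counted from the reactant at its lowest located minimum. The climb to the saddle point comes out as a barrier in electronic energy above the reactant at its lowest located minimum at ωB97M-V/def2-TZVP//B3LYP-D3(BJ)/def2-SVP in the gas phase that comes to 40.5 kcal/mol. On the height of that climb, the blind forecast of 15.0 kcal/mol for the barrier in electronic energy above the reactant at its lowest located minimum at ωB97M-V/def2-TZVP//B3LYP-D3(BJ)/def2-SVP in the gas phase came out 25.5 kcal/mol too low.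

Next comes the question of where the count begins. Starting at the minimum on the reactant end of the path, the calculation has a barrier in electronic energy above the minimum at the reactant end of the path at ωB97M-V/def2-TZVP//B3LYP-D3(BJ)/def2-SVP in the gas phase that comes to 40.5 kcal/mol.

Then the method can change while the atoms stay put. Keeping the structures of the saddle point and of the minima on both sides as B3LYP-D3(BJ)/def2-SVP gave them, the barrier in electronic energy above the reactant at its lowest located minimum in the gas phase is 37.6 kcal/mol at B3LYP-D3(BJ)/def2-SVP, 34.7 kcal/mol at B3LYP-D3(BJ)/def2-TZVP, 43.0 kcal/mol at ωB97X-D/6-311+G(d,p), 45.3 kcal/mol at ωB97X-D/def2-SVP and 40.5 kcal/mol at ωB97M-V/def2-TZVP. Read as shifts, set against B3LYP-D3(BJ)/def2-SVP, B3LYP-D3(BJ)/def2-TZVP//B3LYP-D3(BJ)/def2-SVP lowers the barrier, counted from the reactant at its lowest located minimum, by 2.9 kcal/mol, both in electronic energy in the gas phase. In the same way, set against B3LYP-D3(BJ)/def2-SVP, ωB97X-D/def2-SVP//B3LYP-D3(BJ)/def2-SVP raises the barrier, counted from the reactant at its lowest located minimum, by 7.7 kcal/mol, both in electronic energy in the gas phase. Finally, set against B3LYP-D3(BJ)/def2-SVP, ωB97X-D/6-311+G(d,p)//B3LYP-D3(BJ)/def2-SVP raises the barrier, counted from the reactant at its lowest located minimum, by 5.3 kcal/mol, both in electronic energy in the gas phase.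

That leaves the destination of the step. The path ends with an 8.1 kcal/mol reaction energy in electronic energy between the minima at the two ends of the path at ωB97M-V/def2-TZVP//B3LYP-D3(BJ)/def2-SVP in the gas phase. The smaller basis gives a 10.4 kcal/mol reaction energy in electronic energy between the minima at the two ends of the path at B3LYP-D3(BJ)/def2-SVP in the gas phase. The separated products show a 10.1 kcal/mol reaction energy in electronic energy between the separate, relaxed molecules of the two sides at ωB97M-V/def2-TZVP//B3LYP-D3(BJ)/def2-SVP in the gas phase. The blind forecast of -25.0 kcal/mol for the reaction energy in electronic energy between the separate, relaxed molecules of the two sides at ωB97M-V/def2-TZVP//B3LYP-D3(BJ)/def2-SVP in the gas phase came out 35.1 kcal/mol too low.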